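The reaction as drawn is `[CH:6]#[N+:1][CH2-:7].COC[C:2]1=[CH:9]CCCC1>>COC[C@@:2]12CCCC[C@@H:9]1[CH:6]=[N:1][CH2:7]2`. In the first molecule, C6 carries one hydrogen and a triple bond to N1, and N1 bears the positive charge. The other neighbour of N1 is C7, a methylene end with the negative charge. The second molecule has a six-membered ring that holds its double bond. In that double bond, C2 bears a methoxymethyl group and C9 carries one hydrogen. As drawn, from left to right, this step is a 1,3-dipolar cycloaddition of a nitrile ylide to an alkene. C6-C9 and C7-C2 are the two new bonds, and C9-C2 drops to a single bond. C2 becomes a quaternary carbon. The product holds a five-membered ring fused to the six-membered one, with a carbon-nitrogen double bond in it.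

The forecaster pictured the ylide as a high-energy species with its reactive character at the C7 end. It reasoned that a trisubstituted alkene would raise the barrier above that of a simple alkene. The forecaster argued that building a quaternary carbon at C2 would raise it further. It thought that placing the carbanionic end on the more substituted carbon would be the electronically less attractive choice. The methoxymethyl group was thought to do little to compensate. The forecaster expected a pi bond and a charge-separated dipole to give way to two new sigma bonds and a normal imine in an exothermic step. It expected some of that gain to be returned at the new quaternary centre and the ring fusion.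

How high is the climb in the calculation? For the energies that now enter, unless the sentence names something else, read every energy as electronic energy at ωB97M-V/def2-TZVP on geometries from B3LYP-D3(BJ)/def2-SVP in the gas phase and every barrier as measured from the separated molecules. The calculation arrives at a barrier of 12.5 kcal/mol in electronic energy above the separated molecules at ωB97M-V/def2-TZVP//B3LYP-D3(BJ)/def2-SVP in the gas phase. The blind forecast of 13.0 kcal/mol for the barrier in electronic energy above the separated molecules at ωB97M-V/def2-TZVP//B3LYP-D3(BJ)/def2-SVP in the gas phase was 0.5 kcal/mol too high, which counts as a hit.

What does the level of theory do to that number? The barrier in electronic energy above the separated molecules in the gas phase, always with the saddle point and the minima on both sides as optimised at B3LYP-D3(BJ)/def2-SVP, comes to 9.5 kcal/mol at B3LYP-D3(BJ)/def2-SVP, 11.1 kcal/mol at M06-2X/6-311+G(d,p), 10.3 kcal/mol at PBE0-D3(BJ)/def2-TZVP and 12.5 kcal/mol at ωB97M-V/def2-TZVP. Two comparisons can be drawn from these values. Set against B3LYP-D3(BJ)/def2-SVP, M06-2X/6-311+G(d,p)//B3LYP-D3(BJ)/def2-SVP raises the barrier, counted from the separated molecules, by 1.6 kcal/mol; both barriers are in electronic energy in the gas phase. In turn, set against B3LYP-D3(BJ)/def2-SVP, PBE0-D3(BJ)/def2-TZVP//B3LYP-D3(BJ)/def2-SVP moves the barrier, counted from the separated molecules, by 0.8 kcal/mol: the two values count as about the same; both barriers are in electronic energy in the gas phase.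

The step ends at the product `COC[C@@]12CCCC[C@@H]1C=NC2`. The path closes with a -63.2 kcal/mol reaction energy in electronic energy between the minima at the two ends of the path at B3LYP-D3(BJ)/def2-SVP in the gas phase. Its counterpart is a -70.7 kcal/mol reaction energy in electronic energy between the minima at the two ends of the path at ωB97M-V/def2-TZVP//B3LYP-D3(BJ)/def2-SVP in the gas phase. The calculation also yields a -73.9 kcal/mol reaction energy in electronic energy between the separate, relaxed molecules of the two sides at ωB97M-V/def2-TZVP//B3LYP-D3(BJ)/def2-SVP in the gas phase. On where the step ends, the blind forecast of -60.0 kcal/mol for the reaction energy in electronic energy between the separate, relaxed molecules of the two sides at ωB97M-V/def2-TZVP//B3LYP-D3(BJ)/def2-SVP in the gas phase was 13.9 kcal/mol too high.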